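`O=[N+]([O-])/[CH:2]=[CH:5]/[CH:1]=[CH2:4].C[C:9](C)=[CH:8]C(=O)C(F)(F)F`

We start with the ring of six atoms in which the bonds change, running C4, C1, C5, C2, C8, C9, and we write the whole step on the board: `O=[N+]([O-])/[CH:2]=[CH:5]/[CH:1]=[CH2:4].C[C:9](C)=[CH:8]C(=O)C(F)(F)F>>C[C:9]1(C)[CH2:4][CH:1]=[CH:5][C@@H:2]([N+](=O)[O-])[C@H:8]1C(=O)C(F)(F)F`.

The step drawn here, read from left to right, is a Diels-Alder reaction.

Partner A is `[CH2:4]=[CH:1]/[CH:5]=[CH:2]/[N+](=O)[O-]`, which bears C1, C2, C4 and C5, and partner B is `C[C:9](C)=[CH:8]C(=O)C(F)(F)F`, which bears C8 and C9.

Let us read the drawing slowly. Two bonds form, C4-C9 and C2-C8. In the drawn product C1-C5 rises to a double bond, and C4-C1, C5-C2 and C9-C8 each drop to a single bond. Now the groups around the ring. C2 carries the nitro group, C8 carries the trifluoroacetyl group, C9 carries two methyl groups, and C4 is a methylene end. The new bond C4-C9 joins that methylene end to the carbon with the two methyl groups, and the new bond C2-C8 joins the carbon with the nitro group to the carbon with the trifluoroacetyl group.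

That leaves us with some open questions. Do the two new bonds come on evenly? Which partner gives electrons? What does it cost to bend each partner into shape? And how high is the climb?

We go to the saddle point, an endo structure with a single imaginary frequency of 437i cm-1. The optimised geometry has C4-C9 at 2.06 Å and C2-C8 at 2.43 Å at the transition state. The two bonds finish with a C4-C9 distance of 1.54 Å at the product end of the path and a C2-C8 distance of 1.53 Å.

How far has each bond come? We need a convention here: by bond order is meant the Wiberg bond order in the IAO basis, by charge the IAO charge, at B3LYP-D3(BJ)/def2-SVP. The bond order of C2-C8 at the transition state, 0.26, is smaller than that of C4-C9, 0.47. C4-C9 has made 48% of its change in bond order at the transition state, and C2-C8 has made 26% of its change in bond order. At the transition state, C4-C9 is further along than C2-C8.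

Where does this point lie between the two ends? On average the two forming bonds stand at 37% of their change in bond order at the transition state, and this is an early transition state. As for the course of the path, the path runs in one stage.

Which way does charge go? In the calculation, partner A has given up 0.04 e of charge at the transition state, and partner B has taken up 0.04 e of charge at the transition state. We put the frontier orbitals next to that: the gap from the HOMO of partner A to the LUMO of partner B at B3LYP-D3(BJ)/def2-SVP, 5.3 eV, is larger than the gap from the HOMO of partner B to the LUMO of partner A at B3LYP-D3(BJ)/def2-SVP, 4.6 eV.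

We now come to energies: unless the sentence names something else, read every energy as enthalpy at ωB97M-V/def2-TZVP on geometries from B3LYP-D3(BJ)/def2-SVP in the gas phase and every barrier as measured from the separated molecules.

What does the bending cost? Here the electronic distortion energy of partner A at B3LYP-D3(BJ)/def2-SVP in the gas phase, 21.9 kcal/mol, is larger than that of partner B, 17.7 kcal/mol. Once the two are in place, the calculation has an electronic interaction energy of -24.7 kcal/mol between the two distorted partners at the transition state at B3LYP-D3(BJ)/def2-SVP in the gas phase.

How high is the climb, then? We arrive at a 22.7 kcal/mol barrier at ωB97M-V/def2-TZVP//B3LYP-D3(BJ)/def2-SVP in the gas phase, in enthalpy, above the separated molecules.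

And where does the step end? On the product side stands a reaction energy of -36.9 kcal/mol at ωB97M-V/def2-TZVP//B3LYP-D3(BJ)/def2-SVP in the gas phase, in enthalpy, between the separate, relaxed molecules of the two sides.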